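Two bonds have to be made in `Cl[C:9]#[N+:2][N-:5]c1ccccc1.C/[CH:4]=[CH:7]/CO>>C[C@@H:4]1[N:5](c2ccccc2)[N:2]=[C:9](Cl)[C@H:7]1CO`: C9-C7 and N5-C4. None has to be broken: every atom of both reactants reappears in the product. C7-C4 drops to a single bond. The step drawn here, read from left to right, is a 1,3-dipolar cycloaddition of a nitrile imine to an alkene.

In the nitrile imine, C9 carries the chlorine atom and, as drawn, a triple bond to N2. N2 bears the formal positive charge, and N5, joined to N2, bears the formal negative charge and the phenyl group. The reacting ends of this unit are C9 and N5, with N2 between them. In the alkene, C4 carries the methyl group and C7 the hydroxymethyl group, and each of the two also bears one hydrogen atom. C7 goes to C9 and C4 goes to N5. The product holds a five-membered ring. Read around that ring, the atoms run C4, N5, N2, C9, C7 and back to C4. The chlorine atom stays on C9, the phenyl group on N5, the methyl group on C4 and the hydroxymethyl group on C7. As drawn, the product has a double bond between C9 and N2. C4 and C7 are drawn with defined stereochemistry in the product.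

The drawings fix which atoms end up joined; the energies and the bond orders have to come from the calculation. The level is B3LYP-D3(BJ)/def2-SVP in the gas phase, the energies are given in electronic energy and a barrier is counted from the complex of the two partners, unless something else is named. Here bond orders are Wiberg bond orders in the IAO basis. Along the path the bonds change in one stage.

Where does the transition state lie? The transition state comes at 30% of the stretch of the path in which the bonds change. For C9-C7 and N5-C4, the point at 30% of the stretch of the path in which the bonds change has an electronic energy at B3LYP-D3(BJ)/def2-SVP in the gas phase of 7.1 kcal/mol above the complex of the two partners, with 2.34 Å for C9-C7 (bond order 0.23), 2.51 Å for N5-C4 (0.16).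

How high is the barrier? The calculation gives a barrier of 7.1 kcal/mol in electronic energy above the complex of the two partners at B3LYP-D3(BJ)/def2-SVP in the gas phase. Beside it stands a barrier of 9.9 kcal/mol in electronic energy above the complex of the two partners at ωB97M-V/def2-TZVP//B3LYP-D3(BJ)/def2-SVP in the gas phase.

How far have the bond changes come at the transition state? Judged by how far the bond changes have come at the transition state, 20% on average (under 40% early, over 60% late), the transition state is early; the per cent of the stretch says where it lies on the way, which is another measure.

C9-C7 and N5-C4 are again the bonds to look at: the point at 98% of the stretch of the path in which the bonds change has an electronic energy at B3LYP-D3(BJ)/def2-SVP in the gas phase of 39.8 kcal/mol below the complex of the two partners, with 1.54 Å for C9-C7 (bond order 0.96), 1.67 Å for N5-C4 (0.86). The point at 98% of that stretch is not the path's end: its energy stands 22.8 kcal/mol above the minimum at the product end of the path. The step comes out with a reaction energy of -62.6 kcal/mol in electronic energy between the minima at the two ends of the path at B3LYP-D3(BJ)/def2-SVP in the gas phase.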